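In `C[c:3]1[n:11][n:6][cH:2][n:10][n:8]1` the ring carbon C3 carries a methyl group and the ring carbon C2 carries a hydrogen. The ring holds six atoms, four of them nitrogen: C3 is bonded to N8 and N11, and C2 is bonded to N6 and N10. In `CC(C)[C:9]#[CH:5]` the alkyne carbon C9 carries an isopropyl group and the alkyne carbon C5 carries a hydrogen. The step as drawn is `C[c:3]1[n:11][n:6][cH:2][n:10][n:8]1.CC(C)[C:9]#[CH:5]>>CC(C)[C:9]1=[CH:5][C@@:3]2(C)[N:11]=[N:6][C@@H:2]1[N:10]=[N:8]2`. The step drawn here, read from left to right, is a Diels-Alder reaction of an azine with an alkyne. Two bonds form, C3-C5 and C2-C9. In `CC(C)[C:9]1=[CH:5][C@@:3]2(C)[N:11]=[N:6][C@@H:2]1[N:10]=[N:8]2` C5-C9 is drawn double, N8-N10 and N11-N6 are drawn double, and C3-N8, C3-N11, N10-C2 and N6-C2 are drawn single.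

The forecaster reasoned that the isopropyl group would donate electron density into the triple bond and leave C5 the more nucleophilic alkyne end. The forecaster argued that C5 should pair with C3 and that C3-C5 should form ahead of C2-C9. The forecaster judged the isopropyl group a weak activator of the alkyne and expected a barrier above that of a strongly donating partner. The forecaster pictured a single concerted stage with no intermediate, and it expected a central transition state.

Now the path, from the reactant end. For all that comes next, unless something else is named, an energy here is an electronic energy at B3LYP-D3(BJ)/def2-SVP in the gas phase and a barrier is counted from the complex of the two partners. The bond orders are of Wiberg's kind, in the IAO basis.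

Where does the transition state lie? The transition state lies at 43% of the stretch of the path in which the bonds change. Concerning its place, the blind forecast that the transition state would be central does not hold: early or late is judged here by the bond orders: on average the two forming bonds have come 31% of their way at the transition state (early under 40%, late over 60%), which makes it early; the place on the way, in per cent of the stretch, is a second measure. The climb to this saddle point comes out as a barrier of 22.4 kcal/mol at ωB97M-V/def2-TZVP//B3LYP-D3(BJ)/def2-SVP in the gas phase, in electronic energy, above the complex of the two partners. The path's own value is a barrier of 20.7 kcal/mol at B3LYP-D3(BJ)/def2-SVP in the gas phase, in electronic energy, above the complex of the two partners. The blind forecast of 27.0 kcal/mol for the barrier in electronic energy above the complex of the two partners at B3LYP-D3(BJ)/def2-SVP in the gas phase came out 6.3 kcal/mol too high.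

For C3-C5 and C2-C9, 50% of the way along the stretch of the path in which the bonds change, the electronic energy at B3LYP-D3(BJ)/def2-SVP in the gas phase lies 20.0 kcal/mol above the complex of the two partners; C3-C5 measures 2.08 Å (bond order 0.43), C2-C9 measures 2.14 Å (0.38). Do these two bonds change together or one after the other? The blind forecast that C3-C5 would change before C2-C9 along the path does not hold: along the path C3-C5 and C2-C9 change together. C3-C5 reaches half of its change at 55% of the stretch of the path in which the bonds change, and C2-C9 reaches half of its change at 58% of that stretch. On the shape of the path, the blind forecast that the path would run in one stage holds: along the path the bonds change in one stage.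

Turning again to C3-C5 and C2-C9, 97% of the way along the stretch of the path in which the bonds change, the electronic energy at B3LYP-D3(BJ)/def2-SVP in the gas phase lies 22.2 kcal/mol below the complex of the two partners; C3-C5 measures 1.59 Å (bond order 0.95), C2-C9 measures 1.60 Å (0.94). The point at 97% of that stretch is not the path's end: its energy stands 10.3 kcal/mol above the minimum at the product end of the path. The calculation gives a reaction energy of -32.5 kcal/mol at B3LYP-D3(BJ)/def2-SVP in the gas phase, in electronic energy, between the minima at the two ends of the path.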